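`CC1(C)[C@@H](C=O)[C@H:8]2[CH:9]=[CH:7][C@@H:4]1[C:6](=O)[O:5]2>>O=[C:6]=[O:5].CC1(C)[C@@H](C=O)[CH:8]=[CH:9][CH:7]=[CH:4]1`

`CC1(C)[C@@H](Cl)[C@H:8]2[CH:9]=[CH:7][C@@H:4]1[C:6](=O)[O:5]2>>O=[C:6]=[O:5].CC1(C)[C@@H](Cl)[CH:8]=[CH:9][CH:7]=[CH:4]1`

Each of the two reactions drawn here, read from left to right, is a retro-Diels-Alder loss of carbon dioxide from the bicyclic adduct of a 2-pyrone and an alkene.

The formyl member and the chloro member share one core: a bicyclic lactone with bridgehead carbons C4 and C8. Three bridges link these two carbons. One is the alkene, made up of C7 and C9. One is the ester, with its carbonyl carbon C6 bonded to C4 and its ring oxygen O5 bonded to C8. The third is a saturated pair of carbons: the one on C4 carries two methyl groups, and the one on C8 carries the group that differs. The same bonds change in both members. C4-C6 and C8-O5 break, and no bond forms. C4-C7 rises to a double bond, C9-C8 rises to a double bond, C7-C9 drops to a single bond, and O5-C6 rises to a double bond. The one change between the members lies on the third bridge: a formyl group in the formyl member, a chlorine atom in the chloro member. Its carbon is directly bonded to C8, which places the group next to an atom that loses a bond. The products are carbon dioxide, which carries off C6 and O5, and a cyclohexadiene with the two methyl groups and the changed group on neighbouring ring carbons.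

At 1.0 kcal/mol or less a gap counts as too close to call; both members' barriers are counted from the reactant at its lowest located minimum; every barrier below is an electronic energy at B3LYP-D3(BJ)/def2-SVP; the energies in both media rest on the geometries optimised in the gas phase. For the formyl member the barrier in the gas phase is 34.5 kcal/mol, for the chloro member it is 32.1 kcal/mol; the gap is 2.4 kcal/mol, and the lower barrier is the chloro member's. In a conductor-like polarizable continuum model of toluene one finds a barrier of 33.4 kcal/mol for the formyl member and of 30.9 kcal/mol for the chloro member: the two lie 2.5 kcal/mol apart, and the chloro member has the lower barrier. The barriers move by -1.1 kcal/mol for the formyl member and by -1.2 kcal/mol for the chloro member between the gas phase and the conductor-like model of toluene; the gap, the chloro member's barrier less the formyl member's, goes from -2.4 kcal/mol to -2.5 kcal/mol: a move of 0.1 kcal/mol. Taking the counted pairs of the class together, 115 pairs of 117 reactions, a single barrier moves by a median of 1.0 kcal/mol, the gap of a pair by a median of 0.2 kcal/mol, signs left aside; eight of ten gaps stay within 0.3 kcal/mol; where the gap is called in the gas phase, in 26 pairs, the order holds in the conductor-like model of toluene in 25, turns in none and is too close to call in 1; this pair is one of those counted. As for a further pair of this class, the gap in the conductor-like model of toluene is usually found within 0.3 kcal/mol of the gap in the gas phase; a single barrier is another matter: its median move, 1.0 kcal/mol, is at least twice the gap's, 0.2 kcal/mol; these numbers are on the change of medium alone, not on how true the continuum model is. With 0.1 kcal/mol, the move of this pair's gap lies within the allowance of 0.3 kcal/mol; and the order stands: the lower barrier is the chloro member's in the gas phase and in the conductor-like model of toluene.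

How often such an estimate holds was counted on some computed cases of the class; for further cases it may hold less often.

Outside that comparison, on the same geometries, the more reliable ωB97M-V/def2-TZVP gives gas-phase barriers of 41.0 kcal/mol for the formyl member and 39.3 kcal/mol for the chloro member.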